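`O=c1o[cH:7][cH:6][cH:2][cH:9]1.C[C:5]#[C:4]C(F)(F)F`

This case is best opened at the drawn structures. In the pyrone ring, C7 is bonded to the ring oxygen and C9 is bonded to the carbonyl carbon, while C6 and C2 link the two. On the alkyne, C5 carries a methyl group and C4 carries the trifluoromethyl group. The reaction as drawn is `O=c1o[cH:7][cH:6][cH:2][cH:9]1.C[C:5]#[C:4]C(F)(F)F>>C[C:5]1=[C:4](C(F)(F)F)[C@H:7]2OC(=O)[C@@H:9]1[CH:2]=[CH:6]2`.

The step drawn here, read from left to right, is a Diels-Alder reaction of a 2-pyrone with an alkyne.

Two bonds form, C9-C5 and C7-C4, and the ring oxygen with its carbonyl carbon ends as a bridge between C7 and C9.

From the structures one would expect both bonds to close in a single transition state. The forecaster reasoned that no zwitterion would be stabilized well enough to stop at. The forecaster judged that the pairing of C7 with C4 and C9 with C5 would match neither polar preference cleanly. It inferred that the electronic drive toward asynchrony would be weak. The size of the trifluoromethyl group on C4 should hold back C7-C4, and C9-C5 should therefore change before it. As for the energy cost, the forecaster expected the pyrone to give up part of its conjugative stabilization. The alkyne would have to bend both substituents out of line, and the weak electronic matching should offer no large compensation. The transition state should sit midway along the path, central between the two ends.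

Throughout what comes next, energies are given in electronic energy at B3LYP-D3(BJ)/def2-SVP in the gas phase, unless something else is named, and a barrier is counted from the complex of the two partners. In the same way, by bond order is meant the Wiberg bond order in the IAO basis.

On the forming bonds C9-C5 and C7-C4, at 1% of the stretch of the path in which the bonds change the electronic energy at B3LYP-D3(BJ)/def2-SVP in the gas phase is 15.0 kcal/mol above the complex of the two partners, with C9-C5 at 2.76 Å (bond order 0.04), C7-C4 at 2.57 Å (0.06). As to the course of the path, the blind forecast that the path would run in one stage holds: the path runs in one stage.

Where does the transition state lie? The transition state lies at 41% of the stretch of the path in which the bonds change. The blind forecast that the transition state would be central does not hold: judged by how far the bond changes have come at the transition state, 33% on average (under 40% early, over 60% late), the transition state is early; the per cent of the stretch says where it lies on the way, which is another measure.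

How high does that transition state stand? The calculation gives a 27.0 kcal/mol barrier in electronic energy above the complex of the two partners at ωB97M-V/def2-TZVP//B3LYP-D3(BJ)/def2-SVP in the gas phase. The path's own profile carries a 25.5 kcal/mol barrier in electronic energy above the complex of the two partners at B3LYP-D3(BJ)/def2-SVP in the gas phase. The blind forecast of 27.0 kcal/mol for the barrier in electronic energy above the complex of the two partners at B3LYP-D3(BJ)/def2-SVP in the gas phase was 1.5 kcal/mol too high, which counts as a hit.

Do the two new bonds change together or one after the other? C9-C5 reaches half of its change at 57% of the stretch of the path in which the bonds change, and C7-C4 reaches half of its change at 49% of that stretch. The blind forecast that C9-C5 would change before C7-C4 along the path is one that the numbers lean against: they put C7-C4 ahead, though not by enough on every measure for a firm call.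

Returning to C9-C5 and C7-C4, at 99% of the stretch of the path in which the bonds change the electronic energy at B3LYP-D3(BJ)/def2-SVP in the gas phase is 15.9 kcal/mol below the complex of the two partners, with C9-C5 at 1.66 Å (bond order 0.90), C7-C4 at 1.57 Å (0.94).

The point at 99% of that stretch is not the path's end: its energy stands 14.1 kcal/mol above the minimum at the product end of the path. The step has a -30.0 kcal/mol reaction energy in electronic energy between the minima at the two ends of the path at B3LYP-D3(BJ)/def2-SVP in the gas phase.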